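Student: One saddle point, and I keep meeting several numbers for its barrier; what does "the barrier" of this step mean?

Tutor: Start from the drawing, `O=[N+]([O-])c1ccc([C:4]2=[CH:2][CH2:10][S:3](=O)(=O)[CH2:1][CH:6]=[CH:8]2)cc1>>O=[N+]([O-])c1ccc(/[C:4]([CH:2]=[CH2:10])=[CH:8]/[CH:6]=[CH2:1])cc1.O=[S:3]=O`. Sulfur S3 carries two oxygens, and its two carbon neighbours in the ring are the methylene carbons C10 and C1. Next to C10 stands C2, double-bonded to C4. Next to C1 stands C6, double-bonded to C8. C4 and C8 are joined by a single bond, and C4 bears a phenyl ring with the nitro group at the opposite position of that ring. The ring of the reactant has seven atoms.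

Now compare the two sides. On the right, the sulfur stands apart with its two oxygens, so two bonds break: C10-S3 and C1-S3. C10-C2 rises to a double bond, and so does C6-C1. C2-C4 drops to a single bond, and so does C8-C6. C4-C8 rises to a double bond.

The step drawn here, read from left to right, is a cheletropic loss of sulfur dioxide from a 2,7-dihydrothiepine 1,1-dioxide to a hexa-1,3,5-triene whose middle double bond is cis along the chain.

That leaves some open questions. How high is the saddle point? From which point is that height counted? What becomes of the number when the geometries stay as they are and the level of theory changes? And where does the step end up?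

Take them in turn, keeping in mind that each number belongs with its own zero and level. For the numbers ahead, energies are given in electronic energy at ωB97M-V/def2-TZVP//B3LYP-D3(BJ)/def2-SVP in the gas phase, unless something else is named, and a barrier is counted from the reactant at its lowest located minimum. On that convention, the step has a barrier of 37.3 kcal/mol in electronic energy above the reactant at its lowest located minimum at ωB97M-V/def2-TZVP//B3LYP-D3(BJ)/def2-SVP in the gas phase.

Next, the starting point. The minimum at the reactant end of the path is a starting point of its own. Counted from there, the step has a barrier of 37.3 kcal/mol in electronic energy above the minimum at the reactant end of the path at ωB97M-V/def2-TZVP//B3LYP-D3(BJ)/def2-SVP in the gas phase.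

Now hold the structures still and vary the level. With the saddle point and the minima on both sides kept as optimised at B3LYP-D3(BJ)/def2-SVP, the barrier in electronic energy above the reactant at its lowest located minimum in the gas phase comes to 20.2 kcal/mol at B3LYP-D3(BJ)/def2-SVP, 34.1 kcal/mol at PBE0-D3(BJ)/def2-TZVP, 31.6 kcal/mol at ωB97X-D/6-311+G(d,p) and 37.3 kcal/mol at ωB97M-V/def2-TZVP. Each of these can also be set against the level of the geometry itself. For the first comparison, going from B3LYP-D3(BJ)/def2-SVP to PBE0-D3(BJ)/def2-TZVP//B3LYP-D3(BJ)/def2-SVP, in electronic energy in the gas phase, raises the barrier, counted from the reactant at its lowest located minimum, by 13.9 kcal/mol. For the second, going from B3LYP-D3(BJ)/def2-SVP to ωB97X-D/6-311+G(d,p)//B3LYP-D3(BJ)/def2-SVP, in electronic energy in the gas phase, raises the barrier, counted from the reactant at its lowest located minimum, by 11.4 kcal/mol.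

Last comes the end of the path, with the triene and sulfur dioxide as products. The step has a 12.3 kcal/mol reaction energy in electronic energy between the minima at the two ends of the path at B3LYP-D3(BJ)/def2-SVP in the gas phase. The step has a 22.8 kcal/mol reaction energy in electronic energy between the minima at the two ends of the path at ωB97M-V/def2-TZVP//B3LYP-D3(BJ)/def2-SVP in the gas phase.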